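Exam question: follow the reaction `CC(=O)[N-:5]/[N+:1](C)=[N:7]/C.C[Se][CH:8]=[CH2:6]>>C[Se][C@@H:8]1[N:5](C(C)=O)[N:1](C)[N:7](C)[CH2:6]1` from its reactant end to its product end.

The answer starts with the bonds. N7-C6 forms and N5-C8 forms; these are the two new bonds, and none breaks outright. N7-N1 drops to a single bond, and C6-C8 drops to a single bond. Both changes can be read off the drawing: N1 and N7 are joined by a double bond on the left and a single bond on the right, and the same goes for C6 and C8.

The step drawn here, read from left to right, is a 1,3-dipolar cycloaddition of an azimine to an alkene.

The dipole is `CC(=O)[N-:5]/[N+:1](C)=[N:7]/C`. Its chain of three nitrogens runs N5, N1, N7. N5 carries the acetyl group and the formal negative charge, N1 carries a methyl group and the formal positive charge, and N7 carries a methyl group. The alkene is `C[Se][CH:8]=[CH2:6]`. C8 carries the methylseleno group, and C6 is the methylene end. The new bonds join N7 to the methylene end and N5 to the carbon with the selenium, so a ring closes. The product `C[Se][C@H]1CN(C)N(C)N1C(C)=O` contains a five-membered ring of three nitrogens and two carbons, with the acetyl group, two methyl groups and the methylseleno group as its substituents. The transition state followed here has the exo shape, with methylseleno as the reference group.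

Energies and bond orders now come in. Unless something else is named, an energy here is an electronic energy at B3LYP-D3(BJ)/def2-SVP in the gas phase, and a barrier is counted from the complex of the two partners. The bond orders are of Wiberg's kind, in the IAO basis.

The two distances to watch on the climb are N7-C6 and N5-C8. In the calculation, 27% into the stretch of the path in which the bonds change, the electronic energy at B3LYP-D3(BJ)/def2-SVP in the gas phase stands at 12.6 kcal/mol above the complex of the two partners; N7-C6 is 2.33 Å long (bond order 0.18), N5-C8 is 2.45 Å long (0.13).

Where does the transition state lie? The transition state lies at 48% of the stretch of the path in which the bonds change. Judged by how far the bond changes have come, the transition state is early. Along the path the bonds change in one stage.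

How high is it? The calculation gives a barrier of 16.2 kcal/mol in electronic energy above the complex of the two partners at B3LYP-D3(BJ)/def2-SVP in the gas phase. Beside it stands a barrier of 21.4 kcal/mol in electronic energy above the complex of the two partners at ωB97M-V/def2-TZVP//B3LYP-D3(BJ)/def2-SVP in the gas phase.

The same two atom pairs, N7 with C6 and N5 with C8, are the ones to read on the product side of the saddle point. In the computed path, 96% into the stretch of the path in which the bonds change, the electronic energy at B3LYP-D3(BJ)/def2-SVP in the gas phase stands at 16.5 kcal/mol below the complex of the two partners; N7-C6 is 1.47 Å long (bond order 0.98), N5-C8 is 1.64 Å long (0.88).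

At 96% of that stretch the path is not yet at its end: the energy there lies 12.2 kcal/mol above the minimum at the product end of the path. This step carries a reaction energy of -28.7 kcal/mol in electronic energy between the minima at the two ends of the path at B3LYP-D3(BJ)/def2-SVP in the gas phase.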